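`FC(F)(F)[C:5](/[CH:9]=[CH:6]\[CH:8]=[CH2:1])=[O:7]`

A trifluoromethyl group sits on the carbonyl carbon C5 in `FC(F)(F)[C:5](/[CH:9]=[CH:6]\[CH:8]=[CH2:1])=[O:7]>>FC(F)(F)[C:5]1=[CH:9][CH:6]=[CH:8][CH2:1][O:7]1`, and beyond the chain itself, hydrogen is all that the four carbons next along from C5 carry. The step drawn here, read from left to right, is a 6 pi electrocyclic ring closure.

The reactant `[CH2:1]=[CH:8]/[CH:6]=[CH:9]\[C:5](=[O:7])C(F)(F)F` is a ketone with the trifluoromethyl group on one side of its carbonyl group and an open chain of four carbons on the other. C5 is double-bonded to O7 and singly bonded to C9. From C9 the chain runs through a double bond to C6, then through a single bond to C8, and ends in a double bond from C8 to C1. C1 is a methylene end with two hydrogens, while C9, C6 and C8 carry one hydrogen each. The C6-C9 double bond is drawn cis, with C5 and C8 on the same side of it. The six atoms O7, C5, C9, C6, C8 and C1 make an unbranched string of alternating double and single bonds, with O7 and C1 at its two ends.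

One bond forms, C1-O7, and it joins those two ends, so a ring closes. No bond breaks and no hydrogen moves. C5-O7 drops to a single bond, C6-C9 drops to a single bond and C1-C8 drops to a single bond. C5-C9 rises to a double bond and C6-C8 rises to a double bond. The product `FC(F)(F)[C:5]1=[CH:9][CH:6]=[CH:8][CH2:1][O:7]1` is a six-membered ring of five carbons and one oxygen, in which O7 now bears two carbons, C1 bears O7 and its two hydrogens, and C5 bears O7, the trifluoromethyl group and a ring double bond.

Counted from the reactant at its lowest located minimum: electronic energies, gas phase, geometries from B3LYP-D3(BJ)/def2-SVP throughout. This step's barrier is 22.1 kcal/mol at B3LYP/def2-SVP and 20.7 kcal/mol at B3LYP-D3(BJ)/def2-SVP: it moves by -1.4 kcal/mol. That move has a median of -1.5 kcal/mol in its class (171 steps computed alike) and runs from -3.3 kcal/mol to -1.0 kcal/mol in eight of ten: this step lies inside that span. What to allow for on a next step of this class computed alike: 1.8 kcal/mol around the barrier at B3LYP/def2-SVP with the class's median added, as in eight of ten or more of these steps. On this step itself 22.1 kcal/mol with the median added gives 20.6 kcal/mol, 0.1 kcal/mol from the 20.7 kcal/mol at B3LYP-D3(BJ)/def2-SVP: within that allowance; with nothing added the two barriers lie 1.4 kcal/mol apart; this step is one of the 171 steps counted.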